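Which bonds between the labelled atoms are gone and which are new in the step `CC(C)Oc1cccc(-[c:1]2[n:4][s:9][c:2](=O)[o:3]2)c1>>CC(C)Oc1cccc([C:1]#[N+:4][S-:9])c1.O=[C:2]=[O:3]`, and what stands at each reacting atom? C1 carries a benzene ring, and that ring has an isopropoxy group in the meta position to C1. The ring neighbours of C1 are N4 and O3. C2 carries an unlabelled carbonyl oxygen, and its ring neighbours are S9 and O3. N4 and S9 bear no substituent outside the ring.

As drawn, from left to right, this step is a loss of carbon dioxide from a 1,3,4-oxathiazol-2-one to a nitrile sulfide.

The reactant `CC(C)Oc1cccc(-c2nsc(=O)o2)c1` is a single neutral molecule whose heterocycle has five ring atoms. One product, `CC(C)Oc1cccc([C:1]#[N+:4][S-:9])c1`, has an open chain on the benzene ring, with C1, N4 and S9 in that order. It is drawn with a formal positive charge on N4 and a formal negative charge on S9, and its net charge is zero. The other product, `O=[C:2]=[O:3]`, is carbon dioxide, in which C2 is doubly bound to O3 and to the carbonyl oxygen.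

Two bonds break. C1-O3 breaks between the carbon bearing the benzene ring and the ring oxygen. S9-C2 breaks between the sulfur and the carbonyl carbon. The product side has no bond between atoms that were unbonded in the reactant. C2-O3 rises to a double bond. C1-N4, a ring bond in the reactant, is drawn as a triple bond in the nitrile sulfide. S9 is a terminal atom there, bound to N4 alone.

A reaction energy is the difference between the separate, relaxed molecules of the two sides; electronic energies in the gas phase are used throughout; one set of geometries, optimised at B3LYP-D3(BJ)/def2-SVP, serves both levels. This step's reaction energy reads 14.9 kcal/mol at B3LYP-D3(BJ)/def2-SVP and 11.8 kcal/mol at B3LYP-D3(BJ)/def2-TZVP: the reaction energy shifts by -3.1 kcal/mol. Among the 261 steps counted for this class, the same change of level shifts the reaction energy by -2.9 kcal/mol in the median, by -3.2 kcal/mol to -2.2 kcal/mol in eight of ten; this step is among those counted and lies inside that span. With a further step of this class in hand, the estimate of the reaction energy at B3LYP-D3(BJ)/def2-TZVP is the value at B3LYP-D3(BJ)/def2-SVP less 2.9 kcal/mol, allowing 0.7 kcal/mol, as far as that span reaches from the median; what the margin covers is the shift's spread among the counted steps, not the error of either level. This step by the rule: 14.9 kcal/mol less 2.9 kcal/mol comes to 12.0 kcal/mol; the value computed at B3LYP-D3(BJ)/def2-TZVP is 11.8 kcal/mol, 0.2 kcal/mol away, inside the margin. With the geometries unchanged, a better level, ωB97M-V/def2-TZVP, gives this step a reaction energy of +22.0 kcal/mol.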